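Question: for the cycloaddition `FC(F)(F)/[CH:3]=[CH:8]/[CH:1]=[CH2:2].C[C:7]([N+](=O)[O-])=[CH2:5]>>C[C@:7]1([N+](=O)[O-])[C@@H:3](C(F)(F)F)[CH:8]=[CH:1][CH2:2][CH2:5]1`, how far does the computed barrier differ between the levels applied to the same structures?

Start with the groups on the reacting atoms. In the diene `FC(F)(F)/[CH:3]=[CH:8]/[CH:1]=[CH2:2]` the trifluoromethyl group sits on C3, at one end of the chain C3, C8, C1, C2. The other end, C2, is an unsubstituted methylene carbon. In the alkene `C[C:7]([N+](=O)[O-])=[CH2:5]` both the methyl group and the nitro group sit on C7, while C5 is a methylene end. The product `C[C@:7]1([N+](=O)[O-])[C@@H:3](C(F)(F)F)[CH:8]=[CH:1][CH2:2][CH2:5]1` is a cyclohexene in which C7, with its methyl and nitro groups, is joined directly to C3, the carbon that bears the trifluoromethyl group.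

From these drawings the bond changes can be listed. C2-C5 forms and C3-C7 forms. C1-C8 rises to a double bond. C2-C1 drops to a single bond, C8-C3 drops to a single bond, and C5-C7 drops to a single bond. At the saddle point the reacting atoms form a ring of six atoms, and its shape is endo.

The saddle point and the minima on both sides were optimised at one level, and every other level is a single point on those structures. On conventions, the level is B3LYP-D3(BJ)/def2-SVP in the gas phase and the energies are given in electronic energy, unless something else is named; a barrier is counted from the separated molecules.

Two things are open. What does a change of basis set under the same functional do to this barrier? What does a change of functional under the same basis set do to it?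

The shifts come before the barriers. For the other basis set, going from B3LYP-D3(BJ)/def2-SVP to B3LYP-D3(BJ)/6-31G(d)//B3LYP-D3(BJ)/def2-SVP, in electronic energy in the gas phase, moves the barrier, counted from the separated molecules, by 0.5 kcal/mol, which counts as about the same. For the other functional, going from B3LYP-D3(BJ)/def2-SVP to ωB97X-D/def2-SVP//B3LYP-D3(BJ)/def2-SVP, in electronic energy in the gas phase, raises the barrier, counted from the separated molecules, by 4.2 kcal/mol.

Now the barriers themselves, in the same order of levels. At the geometry's own level the calculation finds a barrier of 10.7 kcal/mol in electronic energy above the separated molecules at B3LYP-D3(BJ)/def2-SVP in the gas phase. The single point with the second basis set yields a barrier of 10.3 kcal/mol in electronic energy above the separated molecules at B3LYP-D3(BJ)/6-31G(d)//B3LYP-D3(BJ)/def2-SVP in the gas phase. The single point with the second functional comes out as a barrier of 14.9 kcal/mol in electronic energy above the separated molecules at ωB97X-D/def2-SVP//B3LYP-D3(BJ)/def2-SVP in the gas phase.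

The reaction energies are taken in the same order. The product side lies at a -44.7 kcal/mol reaction energy in electronic energy between the separate, relaxed molecules of the two sides at B3LYP-D3(BJ)/def2-SVP in the gas phase. The next value is a -44.2 kcal/mol reaction energy in electronic energy between the separate, relaxed molecules of the two sides at B3LYP-D3(BJ)/6-31G(d)//B3LYP-D3(BJ)/def2-SVP in the gas phase. The third value is a -52.6 kcal/mol reaction energy in electronic energy between the separate, relaxed molecules of the two sides at ωB97X-D/def2-SVP//B3LYP-D3(BJ)/def2-SVP in the gas phase. Outside that comparison, ωB97M-V/def2-TZVP, which benchmarks usually find more accurate, gives this step a barrier of 19.7 kcal/mol and a reaction energy of -45.2 kcal/mol on the same geometries.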